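The ring of atoms in which the bonds change is to be read from the reaction as drawn: `Cl[C:9]#[N+:1][O-:2].COC[C:3](C(F)F)=[O:7]>>COC[C@@:3]1(C(F)F)[O:2][N:1]=[C:9](Cl)[O:7]1`. At the saddle point the reacting atoms C9, N1, O2, C3 and O7 form a ring of five atoms. In the first partner, `[O-:2][N+:1]#[C:9]Cl`, a chlorine atom stands on C9, C9 is drawn with a triple bond to N1, and N1, with a positive formal charge, carries O2, with a negative formal charge. The second partner, `COC[C:3](=[O:7])C(F)F`, is a ketone: C3 is its carbonyl carbon and O7 its carbonyl oxygen. The step drawn here, read from left to right, is a 1,3-dipolar cycloaddition of a nitrile oxide to a carbonyl group.

Two bonds form, C9-O7 and O2-C3. Each joins an end of one partner to an end of the other: C9 of the nitrile oxide bonds to the carbonyl oxygen O7, and O2 of the nitrile oxide bonds to the carbonyl carbon C3. Each new bond joins a carbon to an oxygen. C9-N1 is drawn triple in the nitrile oxide and double in the product, and O7-C3 drops to a single bond. The formal charges on N1 and O2 are gone from the product. As drawn, no pair of atoms bonded in the partners comes apart. In the product, `COC[C@@:3]1(C(F)F)[O:2][N:1]=[C:9](Cl)[O:7]1`, C3 is bonded to O2 and O7, O2 to N1, N1 to C9, and C9 to O7.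

How far each bond has come at the saddle point is a matter for the calculation, and the drawing stays silent on it. What the drawing does give is the set of groups at the reacting atoms. The chlorine atom stands on C9 in the nitrile oxide and stays there in the product. N1, O2 and O7 bear no group beyond the atoms already named. C3 bears a difluoromethyl group, whose carbon stands next to C3 and holds two fluorine atoms, and a methoxymethyl group, whose methylene carbon stands next to C3 and holds the methoxy oxygen. In the product C3 carries four different groups, these two along with O2 and O7, and it is drawn as a stereocentre of one configuration.

A bond's progress is the share made of its change in Wiberg bond order from end to end of the path; the energies, electronic, in the gas phase, at B3LYP-D3(BJ)/def2-SVP, count from the complex of the two partners. This step's barrier is 12.7 kcal/mol and its reaction energy -34.4 kcal/mol. The saddle point in numbers: C9-O7 2.02 Å (bond order 0.26) and O2-C3 2.16 Å (bond order 0.26). At the saddle point the two forming bonds have come 26% of their way on the mean; its class, 72 steps computed alike, has a median of 30%, with eight of ten from 27% to 31%: this step lies at the lower edge of that span, within a point of its end. Of these steps the half with a reaction energy of -27.9 kcal/mol or under has its saddle points at a median of 29%, the other half at 30%: within a point of each other: in this class the two halves do not part; this step is of the more downhill half. Three classes computed alike, in the order of their median reaction energies, each with that median and with the median of how far the bonds have come at its saddle points: a 1,3-dipolar cycloaddition of a nitrile imine to an imine, 42 steps: -52.4 kcal/mol, 21%; this step's class, 72 steps: -27.9 kcal/mol, 30%; a sulfoxide syn elimination, 70 steps: +1.4 kcal/mol, 50%. Within 3 points of the median of this step's class: there lie eight of ten or more of its steps, and so much a next step of the class has to allow for. With the geometries unchanged, a better level, ωB97M-V/def2-TZVP, gives this step a reaction energy of -43.8 kcal/mol. At ωB97M-V/def2-TZVP the median reaction energy for this step's class would be about -38 kcal/mol in place of -27.9 kcal/mol. At ωB97M-V/def2-TZVP the median reaction energy for the sulfoxide syn elimination would be about +10 kcal/mol in place of +1.4 kcal/mol.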